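`N#CC[C:3](=[O:9])[CH:10]=[C:8]=[O:2].[CH2:5]=[O:4]>>N#CC[C:3]1=[CH:10][C:8](=[O:2])[O:4][CH2:5][O:9]1`

`Br[C:3]([CH:10]=[C:8]=[O:2])=[O:9].[CH2:5]=[O:4]>>Br[C:3]1=[CH:10][C:8](=[O:2])[O:4][CH2:5][O:9]1`

As drawn, from left to right, either reaction is a [4+2] cycloaddition of an alpha-oxoketene with a carbonyl compound to a 1,3-dioxin-4-one.

The single change between the two structures is the group on C3: the cyanomethyl member carries a cyanomethyl group there, a methylene carbon linking the cyano group to C3, and the bromo member carries a bromine atom. The rest of the two drawings is identical. In each member, one reactant is the alpha-oxoketene, a chain in which C3 bears the carbonyl oxygen O9, C10 bears one hydrogen, and the ketene carbon C8 is doubly bonded to C10 and to O2. The other reactant is formaldehyde, with C5 doubly bonded to O4.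

Two bonds form in each member, O9-C5 and C8-O4, and none is drawn as breaking. C3-C10 rises to a double bond. O9-C3, C10-C8 and C5-O4 each drop to a single bond. C3 takes part in neither new bond; the varied group stands on this atom, directly bonded to O9, which is one end of the new O9-C5 bond.

Each product holds a six-membered ring in which two ring oxygens are joined through a methylene carbon. In that ring, C8 bears the carbonyl oxygen O2, and C3 bears the varied group.

Every barrier below is an electronic energy in the gas phase; no lower barrier is named where the two lie within 1.0 kcal/mol; for either member a barrier is the height above the separated molecules; the energies at both levels rest on the geometries optimised at B3LYP-D3(BJ)/def2-SVP.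

At M06-2X/def2-TZVP, the cyanomethyl member has a barrier of 4.1 kcal/mol and the bromo member one of 6.1 kcal/mol; the cyanomethyl member's is the lower by 2.0 kcal/mol.

The barriers at ωB97M-V/def2-TZVP are 3.1 kcal/mol for the cyanomethyl member and 5.3 kcal/mol for the bromo member; the cyanomethyl member's is the lower by 2.2 kcal/mol.

The change from M06-2X/def2-TZVP to ωB97M-V/def2-TZVP moves the cyanomethyl member's barrier by -1.0 kcal/mol and the bromo member's by -0.8 kcal/mol; with its sign, as the bromo member's barrier less the cyanomethyl member's, the gap reads +2.0 kcal/mol and then +2.2 kcal/mol: a move of 0.2 kcal/mol.

For the 628 pairs counted in this class, which 377 reactions make up, 1.3 kcal/mol is the median size of a barrier's move and 0.3 kcal/mol that of a gap's; eight of ten gaps move by 0.6 kcal/mol or less; 302 of the pairs have a gap that is called at M06-2X/def2-TZVP: at ωB97M-V/def2-TZVP the order is kept in 245 of these, turned round in none and too close to call in 57; this pair is one of those counted.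

Where a further pair of the class comes in, the gap at ωB97M-V/def2-TZVP is usually found within 0.6 kcal/mol of the gap at M06-2X/def2-TZVP; against a gap's 0.3 kcal/mol, a barrier's own median move is 1.3 kcal/mol: twice as much or more; how true either level is lies outside these numbers.

Worked on this pair: a move of 0.2 kcal/mol, within the allowance of 0.6 kcal/mol; the order of the two holds, with the cyanomethyl member the lower at M06-2X/def2-TZVP as at ωB97M-V/def2-TZVP.

How often such an estimate holds was counted on some computed cases of the class; for further cases it may hold less often.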